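`C[C:9]1(C)[C:6](=O)[O:3][C@@H:2]1c1ccoc1>>C[C:9](C)=[CH:2]c1ccoc1.O=[C:6]=[O:3]`

`C[C:9]1(C)[C:6](=O)[O:3][C@@H:2]1c1ccccc1F>>C[C:9](C)=[CH:2]c1ccccc1F.O=[C:6]=[O:3]`

The pair shown is made of two reactions of a single class: each time, from left to right as drawn, a loss of carbon dioxide from a beta-lactone ([2+2] cycloreversion to an alkene).

Same in both reactions: the left-hand side is one molecule, a four-membered ring of three carbons and one oxygen, and the right-hand side is two molecules, an alkene and carbon dioxide. The labels also carry over from one member to the other. The ring runs C2, O3, C6, C9 and closes back on C2. C6 carries the carbonyl oxygen, C9 carries two methyl groups, and C2 carries one hydrogen and the group that varies. On the right-hand side, C9-C6 and C2-O3 are gone, and the ring with them. C9-C2 rises to a double bond, which is the alkene. O3-C6 rises to a double bond, and with the carbonyl oxygen this makes up carbon dioxide.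

The one change: the 3-furyl member has a 3-furyl group on C2, and the 2-fluorophenyl member has a 2-fluorophenyl group there. On the left-hand side the group sits on C2, a ring carbon bonded to O3. On the right-hand side it sits on C2 again, now an alkene carbon, directly on an atom whose bonds change. The fluorine stands on the aryl carbon next to the one bonded to C2.

Only the level changes; the reaction energies stay electronic and in the gas phase; reaction energies are ranked with their signs, the more negative being the lower, and not ranked at 1.0 kcal/mol or less apart; one definition serves both members: right-hand side less left-hand side, taken between the separate, relaxed molecules of the two sides; the structures of reactants and products were optimised once, at B3LYP-D3(BJ)/def2-SVP, and both levels use them.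

At B3LYP-D3(BJ)/def2-SVP the reaction energy of the 3-furyl member is -11.6 kcal/mol and that of the 2-fluorophenyl member -9.2 kcal/mol; the difference comes to 2.4 kcal/mol, and the lower value belongs to the 3-furyl member.

At B3LYP-D3(BJ)/def2-TZVP the 3-furyl member shows a reaction energy of -17.0 kcal/mol, the 2-fluorophenyl member one of -15.6 kcal/mol; the 3-furyl member's reaction energy is the lower of the two, by 1.4 kcal/mol.

The difference, the 2-fluorophenyl member's reaction energy less the 3-furyl member's, is what a formal exchange would cost or give: the 2-fluorophenyl member's reaction forwards together with the 3-furyl member's backwards.

The 3-furyl member's reaction energy shifts by -5.4 kcal/mol between B3LYP-D3(BJ)/def2-SVP and B3LYP-D3(BJ)/def2-TZVP; the 2-fluorophenyl member's shifts by -6.4 kcal/mol; that takes the difference from +2.4 kcal/mol to +1.4 kcal/mol: a change of 1.0 kcal/mol.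

For this class the count runs over 196 pairs, which draw on 106 reactions: a pair's difference changes by a median of 0.3 kcal/mol, against 5.7 kcal/mol for a reaction energy alone, both as sizes; in eight pairs out of ten the change is 0.6 kcal/mol or less; of 140 pairs with a lower member at B3LYP-D3(BJ)/def2-SVP, that member is still the lower at B3LYP-D3(BJ)/def2-TZVP in 133, the other one in none, and the call is too close in 7; this pair was itself counted for the class.

Given a further pair from this class, carry the difference at B3LYP-D3(BJ)/def2-SVP over unchanged; eight times out of ten the difference at B3LYP-D3(BJ)/def2-TZVP lies within 0.6 kcal/mol of that; the lower member stays the lower in 133 of 140 pairs that can be ranked; one reaction energy alone shifts by 5.7 kcal/mol in the median, at least double the 0.3 kcal/mol of a difference; the accuracy of either level is not what these counts test.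

Held against that rule, this pair's difference changes by 1.0 kcal/mol, outside the rule's 0.6 kcal/mol; the 3-furyl member stays the lower member, at B3LYP-D3(BJ)/def2-SVP and at B3LYP-D3(BJ)/def2-TZVP.

How often such an estimate holds was counted on some computed cases of the class; for further cases it may hold less often.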